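The forecaster thought first of two formyl groups trading a hydrogen across the central carbon while the skeleton splits. The structures as drawn set the frame. The reactant `O=[CH:9][CH:8](O)[CH:3]=O` carries a formyl group at C9 and another at C3, both attached to C8, which also bears the hydroxyl group. The products are `O=[CH2:3]` and `O=[C:9]=[CH:8]O`. H9 leaves the formyl carbon, and C9-H9 breaks. The hydrogen arrives at the other formyl carbon, and C3-H9 forms. The link from the central carbon to the departing fragment, C8-C3, breaks. The hydrogen travels between two carbons joined through one carbon only, so the reacting atoms C9, C8, C3 and H9 make a ring of four atoms.

The forecaster reasoned that a hydrogen transfer through four centres is orbitally awkward and therefore costly. It reasoned further that a carbon-carbon single bond has to be cut in the same event, so the barrier should be very high. The hydroxyl group on C8 was thought to help by donating into the developing cumulated system and by making the aldehydic hydrogen somewhat hydridic, though both ideas are probably mistaken, since such donation tends to destabilise a ketene and this hydroxyl withdraws electrons inductively from the formyl group. The carbonyl carbon C3 was, in the forecaster's view, a reasonable acceptor for such a hydrogen. The forecaster judged that these supposed aids would take only a limited amount off the cost. As one molecule becomes two at the price of a strong skeletal bond, the forecaster expected the saddle point to lie toward the product side. The forecaster concluded that the transition state would be late. On the same grounds the travelling hydrogen was expected to sit closer to its destination carbon than to its origin.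

The geometry of the saddle point comes first. In the reactant the hydrogen is bound to its formyl carbon with a C9-H9 distance of 1.12 Å at the reactant end of the path. The optimised saddle point has a C3-H9 distance of 1.27 Å at the transition state, against a C3-H9 distance of 1.11 Å at the product end of the path. For the arriving contact, the blind forecast of 1.35 Å for C3-H9 at the transition state came out 0.08 Å too long, which counts as a hit. On the departing side the same structure shows a C9-H9 distance of 1.73 Å. The forecast of 1.45 Å for C9-H9 came out 0.28 Å too short. The skeletal bond is the third member of the ring to look at. It starts from a C8-C3 distance of 1.52 Å at the reactant end of the path and stands at the saddle point with a C8-C3 distance of 1.68 Å at the transition state.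

The motion across the saddle point is carried by a single imaginary frequency of 798i cm-1. Within that mode, C9-H9 makes up 70% of the stretching of the three forming and breaking bonds in the imaginary mode, and C8-C3 makes up 2% of the stretching of the three forming and breaking bonds in the imaginary mode.

How high is the climb? A word on conventions: what follows is electronic energy at B3LYP-D3(BJ)/def2-SVP in the gas phase wherever nothing else is named, with each barrier counted from the minimum at the reactant end of the path. Single points at two further levels give a barrier in electronic energy above the minimum at the reactant end of the path at M06-2X/def2-TZVP//B3LYP-D3(BJ)/def2-SVP in the gas phase that comes to 72.1 kcal/mol and a barrier in electronic energy above the minimum at the reactant end of the path at ωB97M-V/def2-TZVP//B3LYP-D3(BJ)/def2-SVP in the gas phase that comes to 71.4 kcal/mol. On the level of the geometries themselves the calculation finds a barrier in electronic energy above the minimum at the reactant end of the path at B3LYP-D3(BJ)/def2-SVP in the gas phase that comes to 66.6 kcal/mol. As to its height, the blind forecast of 58.0 kcal/mol for the barrier in electronic energy above the minimum at the reactant end of the path at B3LYP-D3(BJ)/def2-SVP in the gas phase came out 8.6 kcal/mol too low.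

What remains is how far each bond has come when the top is reached. For this question the bond orders are of Wiberg's kind, in the IAO basis and the charges are IAO charges. By that count C3-H9 has covered 70% of the way to its product bond order at the transition state, and C9-H9 has covered 77% of the way to its product bond order. For the skeletal bond, C8-C3 has covered 23% of the way to its product bond order. Over the set, the three forming and breaking bonds have made 57% of their change in bond order on average. Regarding the place of the saddle point on the path, the blind forecast that the transition state would be late does not hold: this is a central transition state.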